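`CC(=O)[C:5]#[N+:2][O-:8].O=[N+]([O-])/[CH:7]=[CH:3]/C(F)(F)F`

Bonds to make and break, by label: C5-C3 forms, O8-C7 forms, C5-N2 drops from a triple to a double bond, and C3-C7 drops to a single bond. All of this belongs to the same step, and O8 keeps its link to N2 as drawn. The whole reaction with its labels: `CC(=O)[C:5]#[N+:2][O-:8].O=[N+]([O-])/[CH:7]=[CH:3]/C(F)(F)F>>CC(=O)[C:5]1=[N:2][O:8][C@H:7]([N+](=O)[O-])[C@H:3]1C(F)(F)F`.

One molecule is `CC(=O)[C:5]#[N+:2][O-:8]`. Its reacting atoms make a chain of three: C5, N2, O8. C5 sits at one end, triple-bonded to N2, and carries the acetyl group on its other side. N2 in the middle has the formal plus charge. O8 at the other end is terminal and has the formal minus charge.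

The other molecule is `O=[N+]([O-])/[CH:7]=[CH:3]/C(F)(F)F`. Its two reacting atoms are the alkene carbons C7 and C3, and each of them bears one hydrogen. The nitro group sits on C7 and the trifluoromethyl group on C3, and the two groups are drawn trans across the double bond.

The product is `CC(=O)[C:5]1=[N:2][O:8][C@H:7]([N+](=O)[O-])[C@H:3]1C(F)(F)F`. Walking round its ring gives C5, N2, O8, C7, C3 and back to C5, so the ring has five atoms, and it holds one double bond, the one between C5 and N2. The acetyl group ends up on C5, outside the ring. The trifluoromethyl group ends up on C3, the ring neighbour of C5. The nitro group ends up on C7, which lies between C3 and the ring oxygen O8. C7 and C3 each still carry their hydrogen, and both are drawn as stereocentres. None of the three groups changes its own bonds as drawn.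

A card of this reaction's class is counted over 37 reactions that we have computed ourselves, each with a path that joins its two ends; each is, as drawn, a 1,3-dipolar cycloaddition of a nitrile oxide to an alkene; all of them pair a nitrile oxide with an (E)-1,2-disubstituted alkene, and have 13 to 16 non-hydrogen atoms in all. A barrier counts from the separated molecules; all energies are electronic, at ωB97M-V/def2-TZVP//B3LYP-D3(BJ)/def2-SVP in the gas phase. The card's barriers have a median of 11.5 kcal/mol; eight of ten lie between 8.7 kcal/mol and 14.1 kcal/mol. With each member left out in turn, the median of the others misses its barrier by 1.8 kcal/mol on the mean and comes within two kcal/mol for 65% of them. This reaction's own estimate, made without it, is 11.5 kcal/mol. Computed for this reaction itself, the barrier is 10.0 kcal/mol. This barrier lies inside the span in which eight of ten of the card's barriers lie. The estimate missed by 1.5 kcal/mol, too high; that is about as large as the card's mean error of 1.8 kcal/mol. At the saddle point, for C5-C3 eight of ten of the card's reactions have 2.10 Å to 2.23 Å, the card estimates 2.19 Å, and the calculation gives 2.14 Å; for O8-C7 eight of ten of the card's reactions have 2.22 Å to 2.42 Å, the card estimates 2.31 Å, and the calculation gives 2.27 Å. By how far its bonds have changed, this is an early transition state.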